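`C[C@@:5]1(c2cccc([N+](=O)[O-])c2)[CH2:7][C:4](=O)[O:8]1`

The bonds at stake are four: C7-C4 and C5-O8 break, C7-C5 rises to a double bond, and O8-C4 rises to a double bond. All four belong to the same ring, and no pair of atoms that is unbonded in the reactant ends up bonded in the products. The whole change, with labels on the reacting atoms, is `C[C@@:5]1(c2cccc([N+](=O)[O-])c2)[CH2:7][C:4](=O)[O:8]1>>C[C:5](c1cccc([N+](=O)[O-])c1)=[CH2:7].O=[C:4]=[O:8]`.

The reactant, `C[C@@]1(c2cccc([N+](=O)[O-])c2)CC(=O)O1`, is a cyclic ester whose ring has four members. In its labelled form, `C[C@@:5]1(c2cccc([N+](=O)[O-])c2)[CH2:7][C:4](=O)[O:8]1`, the ring runs from C5 to C7, from C7 to C4, from C4 to O8, and from O8 back to C5. C4 is the carbonyl carbon of the ester: it carries a doubly bonded oxygen outside the ring as well as the ring oxygen O8. C7 is a methylene group between C4 and C5. C5 is a ring carbon with no hydrogen and a stereocentre as drawn: besides C7 and O8 it bears a methyl group and a phenyl ring, and that phenyl ring carries a nitro group meta to C5.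

Two molecules come out of the one ring. C5 and C7 stay bonded and make up the alkene `C=C(C)c1cccc([N+](=O)[O-])c1`, labelled `C[C:5](c1cccc([N+](=O)[O-])c1)=[CH2:7]`. The methyl group and the nitrophenyl ring remain on C5, which is no longer a stereocentre, and C7 is the methylene end of the alkene, with its two hydrogens kept. The phenyl ring and its nitro group appear unchanged. C4 and O8 leave with the carbonyl oxygen as carbon dioxide, `O=[C:4]=[O:8]`, in which O8 is one of the two oxygens on C4. Every substituent of the reactant ends up in the alkene.

A card of this reaction's class is counted over 30 reactions that we have computed ourselves, each with a path that joins its two ends; each is, as drawn, a loss of carbon dioxide from a beta-lactone ([2+2] cycloreversion to an alkene); all of them start from a 4,4-disubstituted beta-lactone, and vary in the group on the ring carbon of the beta-lactone that bears the ring oxygen and a methyl group. At ωB97M-V/def2-TZVP//B3LYP-D3(BJ)/def2-SVP in the gas phase, all energies are electronic; a barrier counts from the minimum at the reactant end of the path. From 36.6 kcal/mol to 41.0 kcal/mol run the middle eight tenths of the card's barriers; the median of all is 38.9 kcal/mol. Tried on its own members, each left out in turn, the median of the others misses the calculated barrier by 1.5 kcal/mol on the mean; 70% of these estimates lie within two kcal/mol. The card's estimate for this reaction, made without it, comes to 38.9 kcal/mol. The calculation gives a barrier of 38.9 kcal/mol. This barrier lies inside the span in which eight of ten of the card's barriers lie. The estimate came out exactly right, to the tenth; the card's mean error is 1.5 kcal/mol. At the saddle point, for C7-C4 the card's middle eight tenths run from 1.69 Å to 1.76 Å, the card's estimate is 1.73 Å, the calculated length 1.71 Å; for C5-O8 the card's middle eight tenths run from 2.18 Å to 2.29 Å, the card's estimate is 2.23 Å, the calculated length 2.26 Å. The saddle point is central, judged by how far the bond changes have come.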